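I start with what is drawn. On the left stands `[BH3-:8][NH3+:5]`: boron B8 is joined to nitrogen N5, with H8 on B8 and H5 on N5. Beside it lies `[O:4]=[CH:9]c1ncco1`, whose carbonyl carbon C9 carries O4 and is attached to a ring. That ring has five atoms, one oxygen and one nitrogen among them.

The step drawn here, read from left to right, is a transfer of two hydrogens from an amine borane to a carbonyl group.

Two bonds must form, H8-C9 and H5-O4, and two must break, B8-H8 and H5-N5. C9-O4 drops to a single bond. Anyone planning around this step will ask two plain questions. How high is the barrier? And which number deserves that name, given that one saddle point can be quoted in several ways?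

Energies are given in electronic energy at ωB97M-V/def2-TZVP//B3LYP-D3(BJ)/def2-SVP in the gas phase, unless something else is named, and a barrier is counted from the separated molecules. On that convention, the calculation puts the step at a barrier of 4.4 kcal/mol in electronic energy above the separated molecules at ωB97M-V/def2-TZVP//B3LYP-D3(BJ)/def2-SVP in the gas phase.

Now I go through the kinds of energy one by one. Adding zero-point energy brings a barrier of 3.9 kcal/mol in electronic energy with zero-point energy above the separated molecules at ωB97M-V/def2-TZVP//B3LYP-D3(BJ)/def2-SVP in the gas phase. The enthalpy entry is a barrier of 2.8 kcal/mol in enthalpy above the separated molecules at ωB97M-V/def2-TZVP//B3LYP-D3(BJ)/def2-SVP in the gas phase. Free energy is the one I usually reach for, and here it comes out as a barrier of 15.1 kcal/mol in free energy (harmonic, 1 atm) above the separated molecules at ωB97M-V/def2-TZVP//B3LYP-D3(BJ)/def2-SVP in the gas phase.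

The treatment of low modes after Grimme gives each vibration an entropy between that of a harmonic oscillator and that of a free rotor, closer to the rotor the softer the vibration, while zero-point energy and enthalpy stay harmonic. With that treatment the calculation has a barrier of 15.6 kcal/mol in free energy (low modes after Grimme, 1 atm) above the separated molecules at ωB97M-V/def2-TZVP//B3LYP-D3(BJ)/def2-SVP in the gas phase.

Next comes the standard state. Switching from pressure to concentration gives a barrier of 13.2 kcal/mol in free energy (harmonic, 1 M) above the separated molecules at ωB97M-V/def2-TZVP//B3LYP-D3(BJ)/def2-SVP in the gas phase. The same switch with the Grimme treatment gives a barrier of 13.7 kcal/mol in free energy (low modes after Grimme, 1 M) above the separated molecules at ωB97M-V/def2-TZVP//B3LYP-D3(BJ)/def2-SVP in the gas phase.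

That leaves the starting point of the count. From where is the same saddle point measured? A second count brings a barrier of 13.8 kcal/mol in electronic energy above the complex of the two partners at ωB97M-V/def2-TZVP//B3LYP-D3(BJ)/def2-SVP in the gas phase. The free-energy figure from the same place is a barrier of 13.6 kcal/mol in free energy (harmonic, 1 atm) above the complex of the two partners at ωB97M-V/def2-TZVP//B3LYP-D3(BJ)/def2-SVP in the gas phase.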